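Start with the groups you can read off the drawing, on and next to the reacting atoms: `[H]/[N:2]=[NH+:6]\[CH-:4]N.[CH4:7]>>N[CH:4]([NH:6][NH2:2])[CH3:7]`. What changes in this step is this: a carbon-carbon bond forms, a hydrogen-nitrogen bond forms, a carbon-hydrogen bond breaks and a nitrogen-nitrogen double bond becomes a single bond; the class of this step holds steps that start from two molecules, taken from a public data set and computed anew, that share one pattern of such changes with it. The sorting looks at the changing bonds and at which of them share an atom, at nothing beyond in the molecules; the members hold up to 9 non-hydrogen atoms. What is the molecule on the left? It is an open chain of four non-hydrogen atoms. N2 stands at one end, bears one hydrogen and is double-bonded to N6. N6 bears one hydrogen and a formal plus charge. C4, bonded to N6, bears one hydrogen, a formal minus charge and an amino group, and that amino group closes the chain. And its partner? That is methane: C7 bears four hydrogens, and H7 is the one that changes partner. Which bonds change, and between which atoms? C7-H7 breaks and N2-H7 forms, which puts H7 on N2. C4-C7 forms, which joins the methane carbon to the carbon with the amino group. N6-N2 drops to a single bond. Where do the reacting atoms stand at the saddle point? They form a ring of five atoms: C4, C7, H7, N2 and N6. What is new in the product? C4 bears a methyl group beside its amino group, N2 bears two hydrogens, and the formal charges on N6 and C4 are gone. Geometries from B3LYP-D3(BJ)/def2-SVP; on them electronic energies in the gas phase, barriers from the separated molecules. 31.4 kcal/mol at B3LYP-D3(BJ)/def2-SVP, 33.3 kcal/mol at ωB97M-V/def2-TZVP: this step's barrier moves by +1.9 kcal/mol between the two. In its class, 44 steps computed alike, the same change comes to +2.3 kcal/mol in the median and to between +0.8 kcal/mol and +4.4 kcal/mol in eight of ten: this step lies inside that span. What to allow for on a next step of this class computed alike: 2.1 kcal/mol around the barrier at B3LYP-D3(BJ)/def2-SVP with the class's median added, as in eight of ten or more of these steps. If nothing is added, this step's barrier at B3LYP-D3(BJ)/def2-SVP is 1.9 kcal/mol off the one at ωB97M-V/def2-TZVP; once the median is added the distance is 0.4 kcal/mol (the sum: 33.7 kcal/mol): within the allowance. The 44 steps counted include this step.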